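Two bonds have to be broken and none made in `CC(=O)OC[C:2]1(COC(C)=O)[N:3]=[N:4][CH2:5][S:1]1>>CC(=O)OC[C-:2](COC(C)=O)[S+:1]=[CH2:5].[N:3]#[N:4]`: C5-N4 and N3-C2. As drawn, from left to right, this step is a loss of dinitrogen from a 2,5-dihydro-1,3,4-thiadiazole to a reactive thiocarbonyl ylide, which goes on to a thiirane in the Barton-Kellogg olefination. The reactant, `CC(=O)OC[C:2]1(COC(C)=O)[N:3]=[N:4][CH2:5][S:1]1`, is a five-membered ring of S1, C2, N3, N4 and C5, in which S1 bonds to both carbons and the two nitrogens stand side by side, joined by a double bond. C5 is a methylene group between S1 and N4. C2 lies between S1 and N3, has no hydrogen and bears two identical acetoxymethyl arms, each a methylene group whose oxygen carries an acetyl group. Cutting C5-N4 and N3-C2 takes N3 and N4 out of the ring as one unit, `[N:3]#[N:4]`, in which N4-N3 is drawn as a triple bond. The remaining fragment, `[CH2:5]=[S+:1][C-:2](COC(C)=O)COC(C)=O`, is an open chain with S1 in the middle between C5 and C2. In that chain C5-S1 rises to a double bond. S1 bears a formal positive charge and C2 a formal negative charge, and the two cancel, leaving the fragment neutral overall. C2 in this fragment has three neighbours: S1 and the methylene carbons of the two arms. Barriers are heights above the reactant at its lowest located minimum; one level serves throughout, B3LYP-D3(BJ)/def2-SVP, and the energies are electronic; no structure was relaxed in a solvent model: each such model acts on the gas-phase geometries as they are. In a conductor-like polarizable continuum model of acetonitrile this step's barrier is 26.8 kcal/mol; in the SMD (solvation model based on density) continuum model of acetonitrile it is 27.9 kcal/mol: the change of model shifts the barrier by +1.1 kcal/mol. In the class as counted, 36 steps, the shifts centre on a median of +0.9 kcal/mol, with eight of ten inside +0.4 kcal/mol to +1.3 kcal/mol; this step, itself counted, lies within that span. Should a further step of the class come up, the class's rule gives that step's barrier in the SMD model of acetonitrile as the one in the conductor-like model of acetonitrile plus 0.9 kcal/mol; the margin on that is 0.5 kcal/mol (so far does the span reach from its median); no error of a continuum model is in that margin, only the spread of the shift; the margin of this class is larger than half of its median shift (0.5 kcal/mol against 0.9 kcal/mol): in eight of ten counted steps the barrier shifts the same way, by +0.4 kcal/mol at one end and +1.3 kcal/mol at the other, so the class gives the direction and not the size. With this step's own numbers the rule reads 26.8 kcal/mol plus 0.9 kcal/mol, or 27.7 kcal/mol; the barrier computed in the SMD model of acetonitrile is 27.9 kcal/mol, so that 0.2 kcal/mol lies between the two, inside the margin; with nothing added the gap would be 1.1 kcal/mol.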